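`C[C:8](C)=[N+:5](c1c(F)c(F)c(F)c(F)c1F)[BH3-:9]`

You asked: what does the group on N5 do to the barrier when a hydride moves from boron to carbon in these molecules?

Begin with the groups around the reacting atoms. Here is the pentafluorophenyl member as drawn: `C[C:8](C)=[N+:5](c1c(F)c(F)c(F)c(F)c1F)[BH3-:9]>>C[CH:8](C)[N:5](c1c(F)c(F)c(F)c(F)c1F)[BH2:9]`. In the reactant, N5 stands between three neighbours: B9, which carries three hydrogens, one of them H9; C8, which carries two methyl groups and is joined to N5 by a double bond; and the pentafluorophenyl ring. N5 has a formal plus charge and B9 a formal minus charge.

What must happen is plain from the drawing. H9 leaves B9 and moves to C8. The bond H9-C8 forms, B9-H9 breaks, and C8-N5 drops to a single bond. Those changes are common to all four members.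

The other three reactants are the tert-butyl member `[BH3-:9][N+:5](=[C:8](C)C)C(C)(C)C`, the 4-methoxyphenyl member `[BH3-:9][N+:5](=[C:8](C)C)c1ccc(OC)cc1` and the isopropyl member `[BH3-:9][N+:5](=[C:8](C)C)C(C)C`. Only the group on N5 varies. It is bonded to neither B9 nor C8, yet N5 links it to both. As drawn, the members fall into two pairs: pentafluorophenyl and 4-methoxyphenyl attach to N5 through a ring carbon, while tert-butyl and isopropyl are alkyl groups.

Before any number, here is what one forecaster expected from the structures alone. The forecaster reasoned that the pentafluorophenyl ring would pull electron density away from N5 and leave C8 the poorest in electrons of the four. That member should then have the lowest barrier. The 4-methoxyphenyl ring was mistakenly expected to spread the positive charge into itself and its methoxy oxygen; resonance can move that charge from N5 to C8, but not into the ring. On the forecaster's premise, the ring should stabilise the reactant, make C8 less eager for the hydride and give the highest barrier. The forecaster thought that the two alkyl groups would fall in between. The forecaster judged that the tert-butyl group would raise the energy of its reactant and put that member below isopropyl.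

One convention before the energies: energies are given in electronic energy at ωB97M-V/def2-TZVP//B3LYP-D3(BJ)/def2-SVP in the gas phase, unless something else is named, and a barrier is counted from the reactant at its lowest located minimum. On the order of the four barriers, the blind forecast that the barriers would rise in the order the pentafluorophenyl member, the tert-butyl member, the isopropyl member and the 4-methoxyphenyl member does not hold: in rising order of the barrier in electronic energy above the reactant at its lowest located minimum at ωB97M-V/def2-TZVP//B3LYP-D3(BJ)/def2-SVP in the gas phase: the tert-butyl member, 20.3 kcal/mol; the isopropyl member, 24.8 kcal/mol; the 4-methoxyphenyl member, 26.1 kcal/mol; the pentafluorophenyl member, 27.7 kcal/mol. The four members span a range of 7.4 kcal/mol between the lowest and the highest value of the barrier in electronic energy above the reactant at its lowest located minimum at ωB97M-V/def2-TZVP//B3LYP-D3(BJ)/def2-SVP in the gas phase in the series.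

Now the reaction energies. In rising order of the reaction energy in electronic energy between the separate, relaxed molecules of the two sides at ωB97M-V/def2-TZVP//B3LYP-D3(BJ)/def2-SVP in the gas phase: the tert-butyl member, -30.2 kcal/mol; the pentafluorophenyl member, -27.0 kcal/mol; the 4-methoxyphenyl member, -24.3 kcal/mol, and the isopropyl member, -23.7 kcal/mol, about the same. Does the reaction energy go along with the barrier here?

Among the four members, in three of the five pairs that differ in both, the lower barrier in electronic energy above the reactant at its lowest located minimum at ωB97M-V/def2-TZVP//B3LYP-D3(BJ)/def2-SVP in the gas phase goes with the lower reaction energy between the separate, relaxed molecules of the two sides, in the other two with the higher: the two do not go one way together; in one further pair the barrier differs though the reaction energy does not.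

The next place to look is the transition state itself. For what comes now, charges are IAO charges and bond orders are Wiberg bond orders in the IAO basis, at B3LYP-D3(BJ)/def2-SVP. The transition state is early in all four members.

How far has the breaking bond come? In rising order of the share of its change in bond order that B9-H9 has made at the transition state: the pentafluorophenyl member, 8%; the isopropyl member, 15%, and the 4-methoxyphenyl member, 19%, and the tert-butyl member, 19%, about the same. And the forming bond? H9-C8 stands at 3% of its change in bond order at the transition state of the pentafluorophenyl member. For that same member, B9-H9 and H9-C8 are about equally far along at the transition state of the pentafluorophenyl member. Among the alkyl pair, H9-C8 stands at 11% of its change in bond order at the transition state of the tert-butyl member, and H9-C8 stands at 7% of its change in bond order at the transition state of the isopropyl member. The remaining ring gives a value of its own: H9-C8 stands at 11% of its change in bond order at the transition state of the 4-methoxyphenyl member.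

What about the charges on the atoms that H9 moves between? The pentafluorophenyl ring on N5 goes with -0.29 e on B9 at the transition state of the pentafluorophenyl member, -0.02 e on H9 and 0.32 e on C8. Put the tert-butyl group there and you find -0.28 e on B9 at the transition state of the tert-butyl member, 0.01 e on H9 and 0.30 e on C8. The methoxy-bearing ring brings -0.28 e on B9 at the transition state of the 4-methoxyphenyl member, 0.01 e on H9 and 0.30 e on C8. The isopropyl group, for its part, goes with -0.28 e on B9 at the transition state of the isopropyl member, 0.00 e on H9 and 0.30 e on C8.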